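Look at the reactant `O[C@H:5]([C:3]#[N:6])[CH:7]=[O:8]` as drawn. One carbon, C5, carries everything: a hydroxyl group, a cyano group made of C3 and N6, and a formyl group made of C7, O8 and H7. Both channels work on the bonds around that carbon.

Channel 1 reads `O[C@H:5]([C:3]#[N:6])[CH:7]=[O:8]>>[O+:8]#[C-:7].O[CH:5]=[C:3]=[NH:6]`. The bond C5-C7 breaks, C7-H7 breaks, and N6-H7 forms. The product side holds carbon monoxide and the ketenimine `[NH:6]=[C:3]=[CH:5]O`, which keeps the hydroxyl group on C5. Five of the named atoms, H7, C7, C5, C3 and N6, form a ring at the transition state, and O8 sits outside it.

Channel 2 reads `O=C[C@H:5](O)[C:3]#[N:6]>>O=C[C@H:5](O)[N+:6]#[C-:3]`. Here the formyl group is left alone. The bond C5-C3 breaks and C5-N6 forms, so the cyano group ends up attached through nitrogen, giving the isonitrile `[C-]#[N+][C@@H](O)C=O`.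

The forecaster pictured the saddle point of channel 2 as a carbon with cationic character bridging a cyanide unit. It reasoned that the lone pair of the hydroxyl oxygen would steady that carbon, and it thought that the formyl group would pull the other way with less effect. For channel 1 the forecaster argued that the linear cyano group would have to bend strongly while a carbon-hydrogen and a carbon-carbon bond are given up, and it expected no real help there from the hydroxyl group. The forecaster expected that channel 2 would have the lower barrier by a wide gap.

On the energies, what follows is electronic energy at ωB97X-D3/def2-TZVP in the gas phase wherever nothing else is named, with each barrier counted from the reactant as the data set optimised it. The energies at ωB97X-D3/def2-TZVP are those of the data set of Grambow, Pattanaik and Green; the set checked for each saddle point that the motion of the imaginary mode fits the bonds that change and reports no path followed down from any of them; bond orders, charges and any energy named at B3LYP-D3(BJ)/def2-SVP are ours, on the data set's geometries. On which barrier sits below the other: the blind forecast that channel 2 would have the lower barrier holds: the barrier in electronic energy at ωB97X-D3/def2-TZVP in the gas phase (above the reactant as the data set optimised it) on channel 2, 51.3 kcal/mol, is lower than that on channel 1, 56.8 kcal/mol. As for the size of the difference, the blind forecast of 25.0 kcal/mol for the gap by which channel 2 would lie below the other, both barriers taken in electronic energy at ωB97X-D3/def2-TZVP in the gas phase (above the reactant as the data set optimised it), came out 19.5 kcal/mol too large.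

Now the two saddle points, one picture each. For channel 1 the optimised structure has N6-H7 at 1.30 Å and C7-H7 at 1.43 Å and C5-C7 at 2.15 Å at the transition state of channel 1. For how far bonds have changed, bond orders are Wiberg bond orders in the IAO basis, at B3LYP-D3(BJ)/def2-SVP on the data set's geometries. By that count, the three forming and breaking bonds have made 53% of their change in bond order on average at the transition state of channel 1. On the hydrogen between its two partners: at the transition state of channel 1, C7-H7 and N6-H7 are about equally far along.

The saddle point of channel 2 shows C5-N6 at 1.96 Å and C5-C3 at 1.87 Å at the transition state of channel 2. There the two forming and breaking bonds have made 45% of their change in bond order on average. On position, the transition state is central in both channels. On how evenly the bonds share the change, the synchronicity at the transition state of channel 2, 0.71, is smaller than that at the transition state of channel 1, 0.92.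

Both product sides were computed as well, and the reaction energy in electronic energy at ωB97X-D3/def2-TZVP in the gas phase (between the two sides as the data set optimised them) on channel 1, 26.8 kcal/mol, is higher than that on channel 2, 17.3 kcal/mol.

What can be said of the outcome is this: the barrier in electronic energy at ωB97X-D3/def2-TZVP in the gas phase (above the reactant as the data set optimised it) of channel 2 lies 5.5 kcal/mol below that of channel 1. No winner is named among these channels: the data set holds further channels from this reactant that are not told here.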